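The 4-chlorophenyl member: `C[Si:3](C)(C)[CH2:6][C:1](c1ccc(Cl)cc1)=[O:7]>>C[Si:3](C)(C)[O:7][C:1](c1ccc(Cl)cc1)=[CH2:6]`

The cyclopropyl member: `C[Si:3](C)(C)[CH2:6][C:1](C1CC1)=[O:7]>>C[Si:3](C)(C)[O:7][C:1](C1CC1)=[CH2:6]`

As drawn, from left to right, either reaction is a 1,3-shift of a silyl group from carbon to oxygen.

The single change between the two structures is the group on C1: a 4-chlorophenyl group in the one member, a cyclopropyl group in the other. Everything else is drawn alike. Each reactant is a ketone: C1 carries the carbonyl oxygen O7, the varied group and a methylene carbon, C6, and C6 carries a trimethylsilyl group through Si3. The 4-chlorophenyl group is a benzene ring joined to C1, with chlorine on the ring carbon opposite that join. The cyclopropyl group is a three-membered carbon ring joined to C1 through one ring carbon.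

In both reactions one bond forms and one breaks: Si3-O7 forms and Si3-C6 breaks, so the silyl group passes from C6 to O7. In the same step, C1-O7 drops to a single bond and C6-C1 rises to a double bond. The varied group is on C1, which is bonded to both C6 and O7. It is next to the two atoms at which silicon changes partners, and C1 is in neither the bond that forms nor the bond that breaks. The products are silyl enol ethers: O7 carries the trimethylsilyl group, and C6 is a methylene end doubly bonded to C1.

Gaps of 1.0 kcal/mol or less are left uncalled; a barrier means, for both members, the height above the reactant at its lowest located minimum; one set of geometries, from B3LYP-D3(BJ)/def2-SVP, serves both levels; electronic energy and the gas phase hold for every barrier here.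

At B3LYP/def2-SVP the barrier is 32.4 kcal/mol for the 4-chlorophenyl member and 33.8 kcal/mol for the cyclopropyl member; between the two lies a gap of 1.4 kcal/mol, the 4-chlorophenyl member being the lower.

At B3LYP-D3(BJ)/def2-SVP one finds a barrier of 33.7 kcal/mol for the 4-chlorophenyl member and of 34.1 kcal/mol for the cyclopropyl member: the two lie 0.4 kcal/mol apart, too close to call.

The change from B3LYP/def2-SVP to B3LYP-D3(BJ)/def2-SVP moves the 4-chlorophenyl member's barrier by +1.3 kcal/mol and the cyclopropyl member's by +0.3 kcal/mol; the cyclopropyl member's barrier less the 4-chlorophenyl member's makes a gap of +1.4 kcal/mol before the change and of +0.4 kcal/mol after, a move of 1.0 kcal/mol.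

With 196 pairs of 185 reactions of this class counted, by size, the median move is 0.7 kcal/mol for a barrier and 0.5 kcal/mol for a gap, and eight gaps of ten move by 1.2 kcal/mol or less; the order that is called at B3LYP/def2-SVP, in 139 pairs, stands at B3LYP-D3(BJ)/def2-SVP in 109, is turned round in 2 and is too close to call in 28; this pair is one of those counted.

As for a further pair of this class, the gap at B3LYP-D3(BJ)/def2-SVP is usually found within 1.2 kcal/mol of the gap at B3LYP/def2-SVP; against a gap's 0.5 kcal/mol, a barrier's own median move is 0.7 kcal/mol: more, but not twice as much; these numbers are on the change of level alone, not on how true either level is.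

The gap of this pair moves by 1.0 kcal/mol, which lies within the 1.2 kcal/mol of eight in ten; the order of the two is called at B3LYP/def2-SVP and too close to call at B3LYP-D3(BJ)/def2-SVP.

How often such an estimate holds was counted on some computed cases of the class; for further cases it may hold less often.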